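`C[C@:2]1(c2ccoc2)[CH2:8][C:5](=O)[O:4]1`

Which of the bonds C8-C5, C2-O4, C8-C2 and O4-C5 have to be made or broken in `C[C@:2]1(c2ccoc2)[CH2:8][C:5](=O)[O:4]1>>C[C:2](c1ccoc1)=[CH2:8].O=[C:5]=[O:4]`, and how high is the barrier of this step?

As drawn, from left to right, this step is a loss of carbon dioxide from a beta-lactone ([2+2] cycloreversion to an alkene).

The two bonds that break are C8-C5 and C2-O4. C8-C2 and O4-C5 are single bonds in the reactant, and no other pair of atoms becomes bonded. The reactant `C[C@:2]1(c2ccoc2)[CH2:8][C:5](=O)[O:4]1` holds a four-membered lactone ring. Going round that ring, C2 is bonded to C8, C8 to C5, C5 to O4 and O4 back to C2. C2 is the stereocentre of the molecule: beyond its two ring bonds it bears a methyl group and a furan ring, joined at a furan carbon that is not next to the furan oxygen. C8 is a methylene carbon with two hydrogens and no other substituent. C5 is the carbonyl carbon of the lactone, with a double bond to the exocyclic oxygen besides its single bonds to C8 and O4. O4 is the ring oxygen, bonded only to C2 and C5. The furan ring, the methyl group and the exocyclic oxygen have no bond among those that change. The two breaking bonds are opposite edges of the lactone ring, and the molecule divides into two fragments: C2 and C8 in one, C5 and O4 with the carbonyl oxygen in the other. In the alkene `[CH2:8]=[C:2](C)c1ccoc1`, C8-C2 rises to a double bond, and C2 is no longer a stereocentre. In carbon dioxide `O=[C:5]=[O:4]`, O4-C5 rises to a double bond, and C5 bears two doubly bonded oxygens.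

Both barriers are electronic energies in the gas phase, counted from the reactant at its lowest located minimum, on geometries from B3LYP-D3(BJ)/def2-SVP. This step's barrier reads 28.5 kcal/mol at B3LYP-D3(BJ)/def2-SVP and 34.9 kcal/mol at ωB97M-V/def2-TZVP, a move by +6.4 kcal/mol. For that change the class's median is +6.4 kcal/mol over 166 steps computed alike; eight of ten lie between +4.3 kcal/mol and +8.0 kcal/mol; this step lies inside that span. In eight of ten or more of these steps the class's median, added to the barrier at B3LYP-D3(BJ)/def2-SVP, gave the barrier at ωB97M-V/def2-TZVP to within 2.1 kcal/mol: on a next step of the class computed alike allow for that much. Tried on this step: 34.9 kcal/mol expected, 34.9 kcal/mol found at ωB97M-V/def2-TZVP: off by 0.0 kcal/mol, inside the allowance.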